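A: The step as drawn: `c1cccc(/C=C/[C@@H](O)[C:5](=[CH2:4])c2onc(n2)-c2ccccc2)c1.C[C:7](C)C>>c1ccc(cc1)/C=C/[C@H]([C:5]([CH2:4][C:7](C)(C)C)c1nc(-c2ccccc2)no1)O`. C4 is a bare methylene, double-bonded to C5. C5 carries the oxadiazole ring and a carbon bearing a hydroxyl group and a styryl chain. That ring is five-membered, with two nitrogens and one oxygen, and it bears a phenyl group. C7 is the radical centre of the tert-butyl radical, with three methyl groups on it.

B: Which bonds change?

A: C4-C7 forms and C4-C5 becomes a single bond. The product carries its radical centre on C5. The step is an addition of a carbon radical at the methylene carbon of a vinyl arene.

B: What would one expect from the structures alone?

A: The forecaster reasoned that the tert-butyl radical should be strongly nucleophilic and that the oxadiazole ring should make the alkene electron-poor. It expected an early transition state with a long forming bond, and the three methyl groups should work against a close approach. The forecaster thought that polar effects and delocalisation of the spin at C5 would reduce the intrinsic cost, while the methyl groups would add to it.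

B: What supplies the numbers?

A: The source of structures and energies is OrbMol v2 (a neural network potential). Gas-phase electronic energy is meant, counted from the partners' complex.

B: How long are the two bonds at the transition state?

A: The computed structure has C4-C7 measuring 2.36 Å at the transition state, with C4-C5 at 1.35 Å in the transition state. Beside them stand C4-C5 at 1.33 Å at the path's start and C4-C5 at 1.49 Å at the path's product end. The blind forecast of 2.31 Å for C4-C7 at the transition state is 0.05 Å shorter than the calculated value.

B: How high does the barrier lie?

A: This step has a barrier of 1.4 kcal/mol. The blind guess of 6.0 kcal/mol for the barrier lies 4.6 kcal/mol over the calculated value. The start is one located arrangement of the partners, in one conformer, which need not be the lowest.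

B: And the energy of the whole step?

A: The computation shows a reaction energy of -28.6 kcal/mol from the first minimum to the last. The potential mimics ωB97M-V/def2-TZVPD.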